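Student: When this diazo compound meets this alkyne, which bonds change, where does the transition state lie, and how high is it?

Tutor: Begin at the reactant end, with every bond as drawn on the left of the reaction: `CC(=O)[CH:2]=[N+:9]=[N-:4].CCO[C:6]#[CH:5]>>CCO[C:6]1=[CH:5][C@H:2](C(C)=O)[N:9]=[N:4]1`. The step drawn here, read from left to right, is a 1,3-dipolar cycloaddition of a diazo compound to an alkyne.

Take the partners one at a time. In `CC(=O)[CH:2]=[N+:9]=[N-:4]`, C2 carries a hydrogen and a carbonyl group and is double-bonded to N9. N9 bears the formal positive charge and is double-bonded in turn to N4, which bears the formal negative charge. In `CCO[C:6]#[CH:5]`, C6 carries the ethoxy group and is triple-bonded to C5, and C5 carries a hydrogen.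

Now read the other side, `CCO[C:6]1=[CH:5][C@H:2](C(C)=O)[N:9]=[N:4]1`. Two bonds form, C2-C5 and N4-C6. They tie the chain of C2, N9 and N4 to the pair C5 and C6, so a five-membered ring closes. C2-N9 drops to a single bond, and C5-C6, drawn triple on the left, is drawn double on the right. The formal charges on N9 and N4 are gone from the drawing.

Between the two ends, the calculation takes over. Throughout, energies are given in electronic energy at B3LYP-D3(BJ)/def2-SVP in the gas phase and a barrier is counted from the complex of the two partners, unless something else is named, and the bond orders are of Wiberg's kind, in the IAO basis.

Look at the atoms of the two new bonds, C2 with C5 and N4 with C6, at a point on the climb: 26% into the stretch of the path in which the bonds change, the electronic energy at B3LYP-D3(BJ)/def2-SVP in the gas phase stands at 19.2 kcal/mol above the complex of the two partners; C2-C5 is 2.31 Å long (bond order 0.23), N4-C6 is 2.28 Å long (0.22). Where, then, is the top of the climb? The transition state comes at 30% of the stretch of the path in which the bonds change. How high is that top? The calculation gives a barrier that comes to 19.4 kcal/mol in electronic energy above the complex of the two partners at B3LYP-D3(BJ)/def2-SVP in the gas phase, next to a barrier that comes to 21.9 kcal/mol in electronic energy above the complex of the two partners at ωB97M-V/def2-TZVP//B3LYP-D3(BJ)/def2-SVP in the gas phase. How far have the two forming bonds come at that point? At the transition state the two forming bonds stand, on average, at 26% of their change in bond order; under 40% counts as early and over 60% as late, so it is early; the per cent of the stretch measures something else, the place on the way. At the transition state the reacting atoms form a ring of five atoms, and the carbonyl group on C2 is s-trans, its oxygen on the side of its bond to C2 away from the double bond C2-N9. Along the path the bonds change in one stage.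

Beyond the top, the same four atoms C2, C5, N4 and C6 are the ones to look at: 98% into the stretch of the path in which the bonds change, the electronic energy at B3LYP-D3(BJ)/def2-SVP in the gas phase stands at 40.5 kcal/mol below the complex of the two partners; C2-C5 is 1.54 Å long (bond order 0.99), N4-C6 is 1.55 Å long (0.97). At 98% of that stretch the path is not yet at its end: the energy there lies 9.6 kcal/mol above the minimum at the product end of the path. The step as a whole has a reaction energy that comes to -50.1 kcal/mol in electronic energy between the minima at the two ends of the path at B3LYP-D3(BJ)/def2-SVP in the gas phase.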